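How does the barrier of this azide cycloaddition respond when the vinyl group on the azide gives way to an allyl group?

Begin with what the drawing shows. In the vinyl member, `C=C[N:6]=[N+:7]=[N-:1].C[C:3](C(=O)C(F)(F)F)=[CH2:5]>>C=C[N:6]1[N:7]=[N:1][CH2:5][C@:3]1(C)C(=O)C(F)(F)F`, N6 carries the vinyl group and N1 is the free end of the azide. On the alkene, C3 carries a methyl group and a carbonyl group that bears a trifluoromethyl group, while C5 is a bare methylene end. Two bonds form, N6-C3 and N1-C5, and C3-C5 and N6-N7 each drop to a single bond, so a ring of five atoms closes. The allyl member, `C=CC[N:6]=[N+:7]=[N-:1].C[C:3](C(=O)C(F)(F)F)=[CH2:5]>>C=CC[N:6]1[N:7]=[N:1][CH2:5][C@:3]1(C)C(=O)C(F)(F)F`, has the same alkene and the same two new bonds. The one change sits on N6, an atom that gains a bond: a methylene now stands between N6 and the double bond of the side chain.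

What would a chemist read into that change before any calculation? The forecaster reasoned that the methylene would cut the allyl double bond off from the reacting nitrogens. In the vinyl azide the double bond should conjugate with the azide pi system. The forecaster thought this conjugation would slightly weaken the azide as a donor toward the alkene. It reasoned that the same conjugation would also make bending the azide cheaper and would stabilise the charge developing on N6. The forecaster judged that these two gains would outweigh the loss. The forecaster expected the vinyl member to have the lower barrier, and it guessed a size for the gap.

Energies are given in electronic energy at ωB97M-V/def2-TZVP//B3LYP-D3(BJ)/def2-SVP in the gas phase and a barrier is counted from the separated molecules, unless something else is named. As to the ordering of the two members, the blind forecast that the vinyl member would have the lower barrier does not hold: the barrier in electronic energy above the separated molecules at ωB97M-V/def2-TZVP//B3LYP-D3(BJ)/def2-SVP in the gas phase for the allyl member, 16.7 kcal/mol, is lower than that for the vinyl member, 18.0 kcal/mol. The blind forecast of 1.5 kcal/mol for the gap by which the vinyl member would lie below the other, both barriers taken in electronic energy above the separated molecules at ωB97M-V/def2-TZVP//B3LYP-D3(BJ)/def2-SVP in the gas phase, came out 2.8 kcal/mol too large. Across the change from vinyl to allyl, the barrier in electronic energy above the separated molecules at ωB97M-V/def2-TZVP//B3LYP-D3(BJ)/def2-SVP in the gas phase of the allyl member lies 1.3 kcal/mol below that of the vinyl member.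

Now look at each transition state. The changed group stands on N6. The bonds to ask about next are N6-C3 and its partner N1-C5. In the vinyl member, N1-C5 at the transition state of the vinyl member, 1.98 Å, is shorter than N6-C3, 2.20 Å. For the allyl member, N1-C5 at the transition state of the allyl member, 2.01 Å, is shorter than N6-C3, 2.18 Å.

Then comes the question of how far the bonds have come, and here by bond order is meant the Wiberg bond order in the IAO basis, at B3LYP-D3(BJ)/def2-SVP. Set side by side, the two members are about the same in the N6-C3 distance, the N1-C5 distance, the mean share of their change in bond order that the two forming bonds have made and the synchronicity, all at the transition state. On the position along the path, the transition state is early in both members.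

At the product end of the step, the reaction energy in electronic energy between the separate, relaxed molecules of the two sides at ωB97M-V/def2-TZVP//B3LYP-D3(BJ)/def2-SVP in the gas phase for the vinyl member, -27.7 kcal/mol, and that for the allyl member, -27.3 kcal/mol, are about the same. For a second look at the barriers, the barrier in electronic energy above the separated molecules at B3LYP-D3(BJ)/def2-SVP in the gas phase for the allyl member, 8.7 kcal/mol, is lower than that for the vinyl member, 10.8 kcal/mol.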